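Two bonds have to be made in `O=C1CC[N+:1](=[CH2:3])[N-:9]1.CN(C)C(=O)[CH:2]=[CH2:4]>>CN(C)C(=O)[C@@H:2]1[CH2:3][N:1]2CCC(=O)[N:9]2[CH2:4]1`: C3-C2 and N9-C4 form in the same step. C3-N1 drops to a single bond, and C2-C4 drops to a single bond. The product `CN(C)C(=O)[C@@H]1CN2CCC(=O)N2C1` has two rings of five atoms that share one bond.

What has to be known next is what sits on the alkene. In the partner `[CH2:4]=[CH:2]C(=O)N(C)C`, C2 carries the dimethylcarbamoyl group. The other reaction joins the same `C=[N+]1CCC(=O)[N-]1` to `[CH2:4]=[CH:2]CCC`, where C2 carries a propyl group. Nothing else differs, and the two reactions are called the dimethylcarbamoyl member and the propyl member. The varied group stands on an atom that gains a bond, and C4, the methylene end of the alkene, is its direct neighbour.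

Three questions are open. How high is the barrier of each member? Does the group touch the bond at its own carbon alone, or the bond at the methylene end as well? Where does each reaction end?

Before any energy is named: here the level is ωB97M-V/def2-TZVP//B3LYP-D3(BJ)/def2-SVP in the gas phase, energies are told in electronic energy and a barrier is measured from the separated molecules, save where something else is named. The members are compared by their endo transition states, and the exo ones are left out. For the two reactions, the calculation has it that from the dimethylcarbamoyl member to the propyl member the barrier in electronic energy above the separated molecules at ωB97M-V/def2-TZVP//B3LYP-D3(BJ)/def2-SVP in the gas phase goes up by 9.1 kcal/mol, from 2.8 kcal/mol to 11.9 kcal/mol.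

A barrier by itself is silent on the bonds, and these have to be examined one at a time. To follow them, by bond order is meant the Wiberg bond order in the IAO basis, at B3LYP-D3(BJ)/def2-SVP. The bond at the carbon carrying the varied group is C3-C2. How far has it come? The share of its change in bond order that C3-C2 has made at the transition state of the propyl member, 41%, is larger than that at the transition state of the dimethylcarbamoyl member, 35%. And N9-C4, at the methylene end? In the optimised structures, the share of its change in bond order that N9-C4 has made at the transition state of the propyl member, 31%, is smaller than that at the transition state of the dimethylcarbamoyl member, 42%.

What of the two forming bonds as a pair, and how evenly do they change? The two members are about the same in the mean share of their change in bond order that the two forming bonds have made and the synchronicity, all at the transition state. As for the place of the saddle point on the path, the transition state is early in both members.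

Where does each reaction end? The calculation finds that the reaction energy in electronic energy between the separate, relaxed molecules of the two sides at ωB97M-V/def2-TZVP//B3LYP-D3(BJ)/def2-SVP in the gas phase for the dimethylcarbamoyl member, -45.1 kcal/mol, and that for the propyl member, -45.2 kcal/mol, are about the same.

A check on the barriers comes from the method that supplied the geometries: the barrier in electronic energy above the separated molecules at B3LYP-D3(BJ)/def2-SVP in the gas phase for the dimethylcarbamoyl member, -2.1 kcal/mol, is lower than that for the propyl member, 7.2 kcal/mol.

Does the barrier in this pair go with the share of its change that N9-C4 has made?

In this pair the lower barrier in electronic energy above the separated molecules at ωB97M-V/def2-TZVP//B3LYP-D3(BJ)/def2-SVP in the gas phase goes with the larger share of its change in bond order that N9-C4 has made at the transition state.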